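Start with what the forecaster could see, and what stayed hidden. It had the two drawn structures, the list of bonds that change, and the method to be used. It had no number from the calculation at all. You are in the same position for the next few minutes, so look at the reactant `C[C:2](=O)[C:3](C)(N)[C:4](N)=[O:8]` and the product `C[C:2](=O)[O:8]/[C:4](N)=[C:3](\C)N`.

What can you read off the drawings? C2 is the carbonyl carbon of an acetyl group. It sits on C3, a carbon that also bears a methyl group, an amino group and the amide carbon C4. O8 is the amide oxygen on C4. In the product the acetyl group hangs on O8. So C2-O8 forms and C3-C2 breaks. C3-C4 rises to a double bond, and C4-O8 drops to a single bond. Which atoms close the ring at the saddle point? C2, C3, C4 and O8, a ring of four atoms.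

How did the forecaster get from there to a barrier? The forecaster reasoned that negative character growing on C3 would spread into the amide carbonyl. It thought the amino group on C3 would feed the new double bond, and that the amide nitrogen would make O8 a better nucleophile toward C2. The migrating carbon was expected to take on acylium-like character. The forecaster concluded that all this should make the shift cheaper than a bare four-centre acyl shift, but that the small ring would still keep the cost up.

And the geometry? Both partial bonds were expected to be long, with the carbon-carbon one expected to be the longer of the two. The forecaster judged reactant and product to be of comparable stability, so bond making and bond breaking should be about equally advanced.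

Now turn to the calculation. At the saddle point it gives 1.66 Å for C2-O8 and 2.17 Å for C3-C2 at the transition state. For reference, it gives C3-C2 at 1.56 Å at the reactant end of the path and C2-O8 at 1.35 Å at the product end of the path. How far have the bonds come? A word on definitions: bond orders are Wiberg bond orders in the IAO basis and charges are IAO charges, at B3LYP-D3(BJ)/def2-SVP. By that measure, C2-O8 has made 54% of its change in bond order at the transition state, and C3-C2 has made 67% of its change in bond order. For the pair, the two forming and breaking bonds have made 60% of their change in bond order on average. As for the course of the path, along the path the bonds change in one stage.

What about the energies? The convention comes next: energies are given in electronic energy at ωB97M-V/def2-TZVP//B3LYP-D3(BJ)/def2-SVP in the gas phase, unless something else is named, and a barrier is counted from the minimum at the reactant end of the path. The calculation gives a barrier of 58.6 kcal/mol in electronic energy above the minimum at the reactant end of the path at ωB97M-V/def2-TZVP//B3LYP-D3(BJ)/def2-SVP in the gas phase. For the two ends it gives a reaction energy of 19.7 kcal/mol in electronic energy between the minima at the two ends of the path at ωB97M-V/def2-TZVP//B3LYP-D3(BJ)/def2-SVP in the gas phase. At this level, the step is more uphill than the forecaster's guess of comparable stability implied.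

Now go through the items one by one. On the new bond to oxygen: the blind forecast of 1.95 Å for C2-O8 at the transition state came out 0.29 Å too long. On the bond that the acetyl group leaves: the forecast of 2.05 Å for C3-C2 came out 0.12 Å too short, which counts as a hit. On the place of the saddle point along the path: the blind forecast that the transition state would be central does not hold: the saddle point is late. On the height of the climb: the blind forecast of 39.0 kcal/mol for the barrier in electronic energy above the minimum at the reactant end of the path at ωB97M-V/def2-TZVP//B3LYP-D3(BJ)/def2-SVP in the gas phase came out 19.6 kcal/mol too low.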